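Which bonds have to be made and broken in `CC(=O)c1ccc([C@H:4]2[CH:5]=[CH:2][CH2:8][S@@:7](=O)[O:1]2)cc1>>CC(=O)c1ccc(/[CH:4]=[CH:5]/[CH:2]=[CH2:8])cc1.O=[S:7]=[O:1]`?

The bonds to break are C8-S7 and C4-O1. As drawn, from left to right, this step is a retro-hetero-Diels-Alder loss of sulfur dioxide from a sultine to a diene.

The left side holds one molecule, with a six-membered ring closed from C4, C5, C2, C8, S7 and O1. C4 carries one hydrogen, the ring oxygen O1 and a phenyl ring with an acetyl group para to the point of attachment. C5 and C2 are the ring carbons joined by the drawn double bond, and each has one hydrogen. C8 is a methylene group between C2 and S7. S7 carries O1, C8 and a second oxygen, doubly bonded and outside the ring. C4 and S7 are both drawn as stereocentres on this side, and neither is one on the right side.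

The right side holds two molecules. One is the open-chain diene, with C8 as its methylene end and the acetylphenyl group on C4 at the other end. The other is sulfur dioxide, built from S7, O1 and the oxygen drawn outside the ring in the sultine.

On the product side, C8-C2 rises to a double bond and C5-C4 rises to a double bond, while C2-C5 drops to a single bond. O1-S7 rises to a double bond. The C5-C4 double bond is drawn trans.

A reaction energy is the difference between the separate, relaxed molecules of the two sides; both levels are run on one set of geometries, from B3LYP-D3(BJ)/def2-SVP; the energies are electronic, in the gas phase. The reaction energy of this step is 9.8 kcal/mol at B3LYP-D3(BJ)/def2-SVP, -1.1 kcal/mol at B3LYP-D3(BJ)/def2-TZVP: a shift of -10.9 kcal/mol; the two levels give the reaction energy opposite signs. Within the class, over 326 counted steps, the same change of level shifts the reaction energy by -10.8 kcal/mol in the median, by -11.6 kcal/mol to -10.1 kcal/mol in eight of ten; this step, one of those counted, lies inside that span. As to a further step of the class, the estimate of the reaction energy at B3LYP-D3(BJ)/def2-TZVP is the value at B3LYP-D3(BJ)/def2-SVP less 10.8 kcal/mol, with a margin of 0.8 kcal/mol (how far that span reaches from its median); such a margin covers the move from one level to the other and says nothing of the error left at the second. Applied to this step, the rule turns 9.8 kcal/mol into -1.0 kcal/mol (less 10.8 kcal/mol), where B3LYP-D3(BJ)/def2-TZVP gives -1.1 kcal/mol, a gap of 0.1 kcal/mol, inside the margin. On the same geometries ωB97M-V/def2-TZVP gives this step a reaction energy of +5.3 kcal/mol. Whether the step is uphill or downhill therefore depends on the level.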